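Looking at `CC(C)(C)OC(=O)[CH2:5][C:8](=O)[CH:6]=[N+:7]=[N-:9]>>CC(C)(C)OC(=O)[CH2:5][CH:6]=[C:8]=O.[N:7]#[N:9]`, which bonds have to be made and broken, and how high is the barrier of this step?

The step drawn here, read from left to right, is a Wolff rearrangement.

C5-C6 forms, C5-C8 breaks and C6-N7 breaks. Beside these three, C8-C6 rises to a double bond and N7-N9 rises to a triple bond.

Take the reactant, `CC(C)(C)OC(=O)[CH2:5][C:8](=O)[CH:6]=[N+:7]=[N-:9]`, atom by atom. It is a single molecule, a tert-butyl ester. C5 is a methylene carbon with two hydrogens, bonded on one side to the carbonyl carbon of the ester group and on the other to C8. C8 is a ketone carbon: it carries a double bond to its oxygen and single bonds to C5 and C6. C6 carries one hydrogen and a double bond to N7. N7 bears a formal positive charge and is doubly bonded to N9, which bears a formal negative charge, and C6, N7 and N9 make up the diazo group. The reacting atoms therefore stand in a row: C5, C8, C6, N7, N9. C5 and C6 are both bonded to C8, so they stand one atom apart.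

Several things stay in place. The ester group remains on C5, and so do the two hydrogens there. The oxygen on C8 keeps its double bond, and the hydrogen on C6 stays on that carbon.

The right side holds two molecules. One is dinitrogen, made of N7 and N9, with no formal charge on either atom. The other is a ketene, `CC(C)(C)OC(=O)[CH2:5][CH:6]=[C:8]=O`: C6 now bears C5, its hydrogen and a double bond to C8, and C8 bears two double bonds, one to C6 and one to oxygen.

Counted from the reactant at its lowest located minimum; in this class one molecule passes through the saddle point; all at B3LYP-D3(BJ)/def2-SVP, geometries and harmonic frequencies too, as an ideal gas at 298.15 K and 1 atm. A Gibbs free energy of activation adds to the electronic barrier the changes in zero-point energy, thermal enthalpy and, times minus the temperature, entropy. A correction of -5.2 kcal/mol leads from 45.1 kcal/mol in electronic energy to 39.9 kcal/mol in free energy. By itself the entropy term is -2.1 kcal/mol: on one molecule's way to the saddle point, translation and nearly all rotation stay as they were. In the 104 reactions counted for this class the median correction is -4.9 kcal/mol, four in five from -5.6 kcal/mol to -3.6 kcal/mol; here it lies inside that range. For a further reaction of the class: its electronic barrier less 4.9 kcal/mol, margin 1.3 kcal/mol: enough in at least four of five counted reactions. 45.1 kcal/mol less 4.9 kcal/mol leaves 40.2 kcal/mol; computed: 39.9 kcal/mol; the gap, 0.3 kcal/mol, lies inside the margin. B3LYP-D3(BJ)/def2-SVP puts this step's electronic barrier too high: on the same geometries ωB97M-V/def2-TZVP gives 34.3 kcal/mol.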